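The bonds that have to be made and broken in `C[CH3:3].[H]/N=[C:8](/C)[N:7](C)C>>C[NH:7]C.[H]/N=[C:8](/C)[CH2:3]C` are these: C8-C3 forms, N7-H3 forms, C3-H3 breaks and N7-C8 breaks. The bonds that change in this step: a carbon-carbon bond forms, a hydrogen-nitrogen bond forms, a carbon-hydrogen bond breaks and a carbon-nitrogen bond breaks; the members of its class, steps that start from two molecules, drawn from a public data set and recomputed here, share this pattern. In the steps of one class the same bonds change and the same ones share an atom; the members have at most 10 non-hydrogen atoms.

One molecule is ethane, `C[CH3:3]`: C3 is one of its two carbons and bears H3, two further hydrogens and a methyl group. The other is an amidine, `[H]/N=[C:8](/C)[N:7](C)C`. Its central carbon, C8, bears a methyl group, a double bond to a nitrogen that carries one hydrogen, and a single bond to N7. Besides C8, N7 bears two methyl groups and no hydrogen. At the saddle point the reacting atoms form a ring of four atoms, running C3, H3, N7, C8. Dimethylamine, `C[NH:7]C`, is one product, and N7 in it bears H3. The other product is an imine, `[H]/N=[C:8](/C)[CH2:3]C`, in which the new C8-C3 bond joins an ethyl group to C8, with C3 now bearing two hydrogens and its methyl group.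

Barriers from the separated molecules, in electronic energy, in the gas phase, on geometries optimised at B3LYP-D3(BJ)/def2-SVP. -0.1 kcal/mol: by so much this step's barrier moves from M06-2X/def2-TZVP, 84.0 kcal/mol, to ωB97M-V/def2-TZVP, 83.9 kcal/mol. In its class, 130 steps computed alike, the same change comes to 0.0 kcal/mol in the median and to between -0.9 kcal/mol and +0.5 kcal/mol in eight of ten: this step lies inside that span. A small median move, 0.0 kcal/mol: the allowance is what to mind; for a next step of this class computed alike, add the class's median to its barrier at M06-2X/def2-TZVP and allow 0.9 kcal/mol either way for the barrier at ωB97M-V/def2-TZVP: eight of ten or more of the counted steps lay inside. Left as it stands, this step's 84.0 kcal/mol at M06-2X/def2-TZVP lies 0.1 kcal/mol from its barrier at ωB97M-V/def2-TZVP; with the median added the sum reads 84.0 kcal/mol and misses by 0.1 kcal/mol: within the allowance. This step is itself among the 130 steps counted.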